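The question is which bonds change in the reaction `N#C[C:4]#[N+:5][O-:7].CO/[CH:8]=[CH:3]/C#N>>CO[C@@H:8]1[C:4](C#N)=[N:5][O:7][C@H:3]1C#N` and how high the barrier of that step is. In `N#C[C:4]#[N+:5][O-:7]` the reacting chain runs from C4 through N5 to O7: C4 carries a cyano group, N5 bears a formal positive charge, and O7, at the end of the chain, bears a formal negative charge. In `CO/[CH:8]=[CH:3]/C#N` the reacting atoms are the two carbons of the double bond: C8 carries a methoxy group and one hydrogen, and C3 carries a cyano group and one hydrogen. The ends of the chain are C4 and O7, and the ends of the double bond are C8 and C3. The product `CO[C@@H:8]1[C:4](C#N)=[N:5][O:7][C@H:3]1C#N` shows which end goes to which: C4 is bonded to C8, and O7 is bonded to C3. C4-C8 forms and O7-C3 forms, so two bonds form and a ring closes. That ring holds five atoms as drawn: C8, C4, N5, O7 and C3. C8-C3 drops to a single bond, and C4-N5 is drawn triple in the reactant and double in the product. N5 and O7 carry no formal charge in the product as drawn. C4 keeps its cyano group and is joined to N5 by a double bond. The methoxy group stands on the ring carbon C8, next to C4, and the second cyano group stands on the ring carbon C3, next to O7. Each of these two ring carbons keeps its one hydrogen and is drawn as a stereocentre. Every atom of the two reactants stands in the product. Both new bonds belong to the same step, and at its saddle point the reacting atoms form a ring of five atoms.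

Energies are electronic, at B3LYP-D3(BJ)/def2-SVP; the barrier is counted from the complex of the two partners; each number in a solvent rests on single points at the gas-phase geometries and is set against the gas phase; 0.5 kcal/mol or less counts as about the same. The calculation finds for this step a barrier of 21.3 kcal/mol in the gas phase. With the conductor-like model, acetonitrile lowers the barrier by 0.3 kcal/mol; toluene lowers it by 0.2 kcal/mol: both count as about the same as in the gas phase. The new bond O7-C3 joins the oxygen end of the chain to the carbon that bears the cyano group. With SMD, acetonitrile lowers the barrier by 0.6 kcal/mol; toluene raises it by 0.2 kcal/mol: the second counts as about the same as in the gas phase. The new bond C4-C8 joins the carbon that bears the cyano group of the chain to the carbon that bears the methoxy group. Which of the two continuum models is used, the conductor-like one or SMD, moves the barrier by no more than 0.5 kcal/mol for either solvent. By charge is meant the IAO charge. The labelled atoms are C4, N5 and O7 of the chain in `N#C[C:4]#[N+:5][O-:7]` and C8 and C3 of the double bond in `CO/[CH:8]=[CH:3]/C#N`; at them C4-C8 and O7-C3 form, C8-C3 drops to a single bond, and C4-N5 goes from triple to double as drawn. The labelled atoms bear 0.27 e less charge, whatever its sign, at the transition state than at the reactant end of the path. Of every 100 steps computed alike whose labelled atoms bear over 0.10 e less charge, signs aside, at the transition state, acetonitrile in the conductor-like model lowers the barrier in 31, leaves it about the same in 36 and raises it in 33: this step is one of the 36 with about the same barrier; in SMD acetonitrile lowers this step's barrier.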